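At the reactant end of the path, no bond has started to change, and the whole substrate is one open chain. The step as drawn is `F/[CH:4]=[CH:6]/COC/[CH:3]=[CH:9]/[CH:7]=[CH2:2]>>F[C@@H:4]1[CH2:2][CH:7]=[CH:9][C@H:3]2COC[C@H:6]21`. The step drawn here, read from left to right, is an intramolecular Diels-Alder reaction.

Read from its unsubstituted end, the reactant `[CH2:2]=[CH:7]/[CH:9]=[CH:3]/COC/[CH:6]=[CH:4]/F` begins with the methylene carbon C2, double-bonded to C7. C7 is singly bonded to C9, and C9 is double-bonded to C3. These four carbons make up the conjugated diene. C7 and C9 each carry one hydrogen and no other group. C3 carries one hydrogen and the tether, which runs through a methylene group, an ether oxygen and another methylene group to C6. C6 is double-bonded to C4, and these two carbons make up the alkene part of the chain. C6 carries one hydrogen and the tether, and C4 carries one hydrogen and the fluorine atom. No other heteroatom is bonded to a reacting carbon. The double bond between C9 and C3 is drawn trans, with C7 and the tether on opposite sides. The double bond between C4 and C6 is also drawn trans, with the fluorine atom and the tether on opposite sides.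

Two bonds form in this step. C2-C4 forms between the methylene end of the diene and the fluorine-bearing carbon. C3-C6 forms between the two carbons that carry the tether. No bond breaks. C2-C7 drops to a single bond, C9-C3 drops to a single bond and C4-C6 drops to a single bond, while C7-C9 rises to a double bond.

The product `F[C@@H:4]1[CH2:2][CH:7]=[CH:9][C@H:3]2COC[C@@H:6]12` is bicyclic. Its six-membered carbocycle contains C2, C7, C9, C3, C6 and C4, and its one double bond lies between C7 and C9. Its five-membered ring contains C3, C6, the two methylene groups of the tether and the oxygen, and the two rings share the new bond between C3 and C6. The fluorine atom stands on the ring carbon C4, which is bonded to C2 and to the ring-fusion carbon C6. C3, C4 and C6 are drawn as stereocentres, and each bears one hydrogen.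

Counted from the minimum at the reactant end of the path, the energies are electronic, at B3LYP-D3(BJ)/def2-SVP in the gas phase; how far a bond has come is measured by the share made of its change in Wiberg bond order from end to end of the path. This step's barrier is 21.2 kcal/mol and its reaction energy -42.4 kcal/mol. At the saddle point C2-C4 measures 2.22 Å (bond order 0.36) and C3-C6 measures 2.27 Å (bond order 0.32). There the two forming bonds have come 35% of their way on the mean; in its class, 166 steps computed alike, the median is 35% and eight of ten lie between 33% and 38%: this step lies inside that span. Halved at the median of their reaction energies, -36.3 kcal/mol, these steps show a median of 34% at the saddle points of the more downhill half and of 37% in the other half: in this class the bonds have come less far at the saddle points of the more downhill steps; this step is of the more downhill half. Three classes, computed alike and ordered by their median reaction energies, each with that median and, behind it, the median of how far the bonds have come at its saddle points: this step's class, 166 steps: -36.3 kcal/mol, 35%; a 1,3-dipolar cycloaddition of an azimine to an alkene, 45 steps: -26.9 kcal/mol, 39%; a [2+2] cycloreversion of a cyclobutanone to a ketene and an alkene, 32 steps: +22.7 kcal/mol, 52%. In this step's class the bonds have come within 3 points of the class's median in eight of ten or more of the steps: so much to allow for on a next step of the class; less far the more downhill that next step is.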